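`C[C:5]1(/[CH:6]=[N:2]/N)C[C:9]1=O`

The bonds of this step change in a ring of four atoms at the saddle point, N2, C6, C5 and C9, and the reaction as drawn is `C[C:5]1(/[CH:6]=[N:2]/N)C[C:9]1=O>>C[C:5]1=[CH:6][N:2](N)[C:9](=O)C1`. Sorted by what happens to the bonds, this step stands with steps that start from one molecule, from a public data set, recomputed at one level, in which likewise a carbon-nitrogen bond forms, a carbon-carbon bond breaks, a carbon-carbon single bond becomes a double bond and a carbon-nitrogen double bond becomes a single bond. For the class it counts which bonds change and which of them share an atom, nothing else in the molecule; no member has more than 10 non-hydrogen atoms.

The starting molecule is a cyclopropanone: a three-membered ring of C5, C9 and one methylene carbon, with the ketone oxygen on C9. C5 carries no hydrogen. It bears a methyl group and a hydrazone side chain, in which C6, with its one hydrogen, is double-bonded to N2, and N2 bears an amino group. In this step N2-C9 forms, between the hydrazone nitrogen and the carbonyl carbon. C9-C5 breaks, which opens the three-membered ring. C5-C6 rises to a double bond, and N2-C6 drops to a single bond. The product is a five-membered lactam, its new ring made of N2, C9, the methylene carbon, C5 and C6. N2 now bears C6, C9 and the amino group, C9 is an amide carbonyl carbon, and the new double bond joins C6 to the methyl-bearing C5.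

The two barriers told here count from the minimum at the reactant end of the path; in this class one molecule passes through the saddle point; all at B3LYP-D3(BJ)/def2-SVP in the gas phase, the geometries and harmonic frequencies too. The energy that vibrations keep at absolute zero, the zero-point energy, differs between starting point and saddle point: that difference is added to the electronic barrier. This step's barrier: 24.6 kcal/mol in electronic energy, 23.9 kcal/mol with zero-point energy; the correction is -0.7 kcal/mol. Over 281 counted steps of the class: a median correction of -2.1 kcal/mol, -3.2 kcal/mol to -1.4 kcal/mol for four in five; this step's correction lies over that range. A margin of 1.1 kcal/mol around the electronic barrier less 2.1 kcal/mol took in at least four in five of these steps: keep it for a further step. Here: 22.5 kcal/mol with the median correction, 23.9 kcal/mol by the calculation: 1.4 kcal/mol apart, outside the margin.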